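What do people mean by "the barrier" of this step, when several different numbers get quoted for it?

Two bonds have to break in `CN(C)C(=O)[C:7]1=[CH:5][C@H:8]2[CH:1]=[CH:6][C@@H:3]1[CH2:11][CH2:2]2>>CN(C)C(=O)[c:7]1[cH:5][cH:8][cH:1][cH:6][cH:3]1.[CH2:11]=[CH2:2]`: C8-C2 and C3-C11. None forms. C11-C2 rises to a double bond, and that pair of carbons leaves as ethene. C8-C5, C8-C1, C7-C3 and C3-C6 gain double-bond character, C5-C7 and C6-C1 lose some, and the ring through C7, C5, C8, C1, C6 and C3 ends as the arene carrying the dimethylamide group on C7.

As drawn, from left to right, this step is a retro-Diels-Alder loss of an alkene from a bicyclooctadiene to an arene.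

Your question now splits into three. How high does the saddle point stand above the reactant? How far does that height move with the kind of energy? And how far does it move with the level of theory and the medium?

We need a convention before any number: energies are given in electronic energy at ωB97M-V/def2-TZVP//B3LYP-D3(BJ)/def2-SVP in the gas phase, unless something else is named, and a barrier is counted from the reactant at its lowest located minimum. On that footing the saddle point stands at a barrier of 34.4 kcal/mol in electronic energy above the reactant at its lowest located minimum at ωB97M-V/def2-TZVP//B3LYP-D3(BJ)/def2-SVP in the gas phase.

Now keep the saddle point and change what is counted. Zero-point energy comes first, and it brings a barrier of 31.7 kcal/mol in electronic energy with zero-point energy above the reactant at its lowest located minimum at ωB97M-V/def2-TZVP//B3LYP-D3(BJ)/def2-SVP in the gas phase. Enthalpy is next, with a barrier of 32.0 kcal/mol in enthalpy above the reactant at its lowest located minimum at ωB97M-V/def2-TZVP//B3LYP-D3(BJ)/def2-SVP in the gas phase. Free energy then gives a barrier of 31.5 kcal/mol in free energy (harmonic, 1 atm) above the reactant at its lowest located minimum at ωB97M-V/def2-TZVP//B3LYP-D3(BJ)/def2-SVP in the gas phase. Handling the low modes another way gives a barrier of 31.4 kcal/mol in free energy (low modes after Grimme, 1 atm) above the reactant at its lowest located minimum at ωB97M-V/def2-TZVP//B3LYP-D3(BJ)/def2-SVP in the gas phase.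

The standard state remains. The standard state of a dissolved species is the fixed concentration at which its free energy is quoted. Changing to that reference gives a barrier of 31.5 kcal/mol in free energy (harmonic, 1 M) above the reactant at its lowest located minimum at ωB97M-V/def2-TZVP//B3LYP-D3(BJ)/def2-SVP in the gas phase. The other treatment of the low modes gives a barrier of 31.4 kcal/mol in free energy (low modes after Grimme, 1 M) above the reactant at its lowest located minimum at ωB97M-V/def2-TZVP//B3LYP-D3(BJ)/def2-SVP in the gas phase.

Next, hold the geometries still and change the method that scores them. Side by side, on the geometries optimised at B3LYP-D3(BJ)/def2-SVP, the saddle point's and those of the minima on both sides, the barrier in electronic energy above the reactant at its lowest located minimum in the gas phase comes to 28.1 kcal/mol at B3LYP-D3(BJ)/def2-SVP, 28.0 kcal/mol at B3LYP-D3(BJ)/6-31G(d), 32.2 kcal/mol at PBE0-D3(BJ)/def2-TZVP, 36.8 kcal/mol at ωB97X-D/def2-SVP and 34.4 kcal/mol at ωB97M-V/def2-TZVP. Each of the others can also be read against the level of the geometry itself. Set against B3LYP-D3(BJ)/def2-SVP, B3LYP-D3(BJ)/6-31G(d)//B3LYP-D3(BJ)/def2-SVP moves the barrier, counted from the reactant at its lowest located minimum, by 0.1 kcal/mol, which counts as about the same, both in electronic energy in the gas phase. Set against B3LYP-D3(BJ)/def2-SVP, PBE0-D3(BJ)/def2-TZVP//B3LYP-D3(BJ)/def2-SVP raises the barrier, counted from the reactant at its lowest located minimum, by 4.1 kcal/mol, both in electronic energy in the gas phase. Set against B3LYP-D3(BJ)/def2-SVP, ωB97X-D/def2-SVP//B3LYP-D3(BJ)/def2-SVP raises the barrier, counted from the reactant at its lowest located minimum, by 8.7 kcal/mol, both in electronic energy in the gas phase.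

The medium comes last. Going from the gas phase to a conductor-like polarizable continuum model of acetonitrile at B3LYP-D3(BJ)/def2-SVP, in electronic energy, moves the barrier, counted from the reactant at its lowest located minimum, by 0.1 kcal/mol, which counts as about the same. Going from the gas phase to the SMD (solvation model based on density) continuum model of acetonitrile at B3LYP-D3(BJ)/def2-SVP, in electronic energy, moves the barrier, counted from the reactant at its lowest located minimum, by 0.5 kcal/mol, which counts as about the same. Going from the gas phase to a conductor-like polarizable continuum model of toluene at B3LYP-D3(BJ)/def2-SVP, in electronic energy, moves the barrier, counted from the reactant at its lowest located minimum, by 0.1 kcal/mol, which counts as about the same. Going from the gas phase to the SMD (solvation model based on density) continuum model of toluene at B3LYP-D3(BJ)/def2-SVP, in electronic energy, moves the barrier, counted from the reactant at its lowest located minimum, by 0.7 kcal/mol, which counts as about the same.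

And where does the step lead? The step ends with a reaction energy of -0.5 kcal/mol in electronic energy between the minima at the two ends of the path at ωB97M-V/def2-TZVP//B3LYP-D3(BJ)/def2-SVP in the gas phase. The same path shows a reaction energy of -5.2 kcal/mol in electronic energy between the minima at the two ends of the path at B3LYP-D3(BJ)/def2-SVP in the gas phase.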